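Student: How far must the ring of this cyclobutanone open before it falls apart, and how high is the climb?

Tutor: Let us begin with what a forecaster had in hand. It could see the structures, the bonds that change, the level of theory, the medium and the question. It could not see a single number of the calculation. So do what it did, and read the drawing first.

The reactant `CCC[CH:4]1[CH2:6][C:9](=O)[CH2:2]1` has a four-membered ring of C2, C4, C6 and C9. C9 carries the carbonyl oxygen, C4 carries the propyl group, and C2 and C6 are methylene carbons. Two ring bonds that lie opposite each other break, C6-C4 and C2-C9. The other two, C6-C9 and C4-C2, each rise to a double bond, and that leaves the alkene `C=CCCC` and the ketene `C=C=O`.

As drawn, from left to right, this step is a [2+2] cycloreversion of a cyclobutanone to a ketene and an alkene.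

With that drawing in front of it, the forecaster reasoned that the two breaking bonds could not stretch equally in one event. It argued that the carbonyl group would decide which bond goes further. The forecaster thought that a substituted carbon such as C4 should carry developing radical or cationic character better than a methylene carbon. From the structures one would then expect C6-C4 to be the more advanced bond at the transition state. The forecaster reasoned that developing cumulene character at C9 would ease the partial cleavage of C2-C9. That bond was expected to stay somewhat shorter yet clearly broken in character. For the barrier, the forecaster judged that the cost of cleaving two sigma bonds at once would set its height. The forecaster concluded that the transition state would lie midway along the path, because a large fraction of the pi bonding would have to develop before the two fragments parted and the step should be endothermic.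

Now to the calculation, one item at a time, beginning with the energies. Unless something else is named, an energy here is an electronic energy at ωB97M-V/def2-TZVP on geometries from B3LYP-D3(BJ)/def2-SVP in the gas phase, and a barrier is counted from the reactant at its lowest located minimum. The climb from the reactant to the transition state comes out as a 51.4 kcal/mol barrier in electronic energy above the reactant at its lowest located minimum at ωB97M-V/def2-TZVP//B3LYP-D3(BJ)/def2-SVP in the gas phase. The blind forecast of 57.0 kcal/mol for the barrier in electronic energy above the reactant at its lowest located minimum at ωB97M-V/def2-TZVP//B3LYP-D3(BJ)/def2-SVP in the gas phase lies 5.6 kcal/mol over the calculated value. For the two ends of the step there is a reaction energy in electronic energy between the separate, relaxed molecules of the two sides at ωB97M-V/def2-TZVP//B3LYP-D3(BJ)/def2-SVP in the gas phase that comes to 26.8 kcal/mol.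

Next, the geometry. Take the bond to the carbon with the propyl group: the path starts from a C6-C4 distance of 1.56 Å at the reactant end of the path and arrives at a C6-C4 distance of 2.58 Å at the transition state. The forecast of 2.30 Å for C6-C4 is 0.28 Å shorter than the calculated value. Along the same path, the bond at the carbonyl carbon goes from a C2-C9 distance of 1.53 Å at the reactant end of the path to a C2-C9 distance of 1.69 Å at the transition state. The forecast of 2.05 Å for C2-C9 is 0.36 Å longer than the calculated value.

A second measure of the bonds comes next. Here, by bond order is meant the Wiberg bond order in the IAO basis, by charge the IAO charge, at B3LYP-D3(BJ)/def2-SVP. The two breaking bonds show a bond order of 0.30 for C6-C4 at the transition state and a bond order of 0.68 for C2-C9. The two ring bonds headed for double-bond character show a bond order of 1.41 for C6-C9 and a bond order of 1.23 for C4-C2. C6-C4 has made 70% of its change in bond order, and C2-C9 has made 29% of its change in bond order. The two breaking bonds have made 49% of their change in bond order on average. The blind forecast that the transition state would be central holds: the transition state is central.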